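Study notes on one ring closure with two orientations. Start with the azomethine ylide `C/[N+:4]([CH2-:5])=[CH:2]/C`: C2 carries a methyl group and a hydrogen, N4 carries a methyl group and the formal positive charge, and C5 is a bare methylene end with the formal negative charge. C2 and C5 are the two carbon ends, both joined to N4. The partner is the alkyne `CC(C)[C:1]#[CH:9]`: C1 carries an isopropyl group, C9 carries only a hydrogen, and a triple bond joins them.

Each carbon end of the ylide can bond to either alkyne carbon, so there are two ways to close a ring. The substituted carbon at substituted carbon path is `C/[N+:4]([CH2-:5])=[CH:2]/C.CC(C)[C:1]#[CH:9]>>CC(C)[C:1]1=[CH:9][CH2:5][N:4](C)[C@H:2]1C`. There C2-C1 forms and C5-C9 forms, and the methyl-bearing C2 ends up bonded to the isopropyl-bearing C1. The substituted carbon at unsubstituted carbon path is `C/[N+:4]([CH2-:5])=[CH:2]/C.CC(C)[C:1]#[CH:9]>>CC(C)[C:1]1=[CH:9][C@H:2](C)[N:4](C)[CH2:5]1`. There C2-C9 forms and C5-C1 forms, and the isopropyl-bearing C1 ends up bonded to the methylene carbon C5. Both products are rings of five atoms with N4 in the ring and a double bond between C1 and C9, and on both paths C2-N4 drops to a single bond.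

The forecaster reasoned that the methyl group on C2 would push density toward C5. It reasoned that C5 would then pair best with the terminal carbon C9, and C2 with C1. The forecaster expected that this orbital bias toward the substituted carbon at substituted carbon path would be weak. The forecaster pictured the methyl group on C2 and the isopropyl group on C1 approaching each other on that same path. The rival path should put the methyl group next to the alkyne hydrogen and the isopropyl group next to the bare C5. The forecaster judged that this relief would outweigh the weak orbital bias. The forecaster expected that the substituted carbon at unsubstituted carbon path would have the lower barrier.

The level is ωB97M-V/def2-TZVP//B3LYP-D3(BJ)/def2-SVP in the gas phase, the energies are given in electronic energy and a barrier is counted from the separated molecules, unless something else is named. The blind forecast that the substituted carbon at unsubstituted carbon path would have the lower barrier does not hold: the barrier in electronic energy above the separated molecules at ωB97M-V/def2-TZVP//B3LYP-D3(BJ)/def2-SVP in the gas phase on the substituted carbon at substituted carbon path, 2.4 kcal/mol, and that on the substituted carbon at unsubstituted carbon path, 2.9 kcal/mol, are about the same.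

Now to the saddle points. The charges are IAO charges and the bond orders are of Wiberg's kind, in the IAO basis, at B3LYP-D3(BJ)/def2-SVP. Both transition states have the reacting atoms in a ring of five atoms, made up of C1, C2, N4, C5 and C9. On the substituted carbon at substituted carbon path the new bonds are C2-C1 and C5-C9. C2-C1 stands at 20% of its change in bond order at the transition state of the substituted carbon at substituted carbon path, and C5-C9 stands at 21% of its change in bond order. The other path has C2-C9 and C5-C1 as its new bonds. C2-C9 stands at 21% of its change in bond order at the transition state of the substituted carbon at unsubstituted carbon path, and C5-C1 stands at 21% of its change in bond order.

Now the comparison of the two barriers. The barrier in electronic energy above the separated molecules at ωB97M-V/def2-TZVP//B3LYP-D3(BJ)/def2-SVP in the gas phase of the substituted carbon at unsubstituted carbon path and that of the substituted carbon at substituted carbon path lie 0.5 kcal/mol apart, which counts as about the same. For the verdict between the paths, the substituted carbon at substituted carbon path and the substituted carbon at unsubstituted carbon path lie too close to name a winner.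

Next question: where along the path does each saddle point sit? The transition state is early in both paths. And how do the two new bonds compare within one path? C5-C9 and C2-C1 are about equally far along at the transition state of the substituted carbon at substituted carbon path, and at the transition state of the substituted carbon at unsubstituted carbon path, C5-C1 and C2-C9 are about equally far along.

Charge is the next thing to compare, beginning at the ylide ends. The two paths are about the same in the charge on C2 and the charge on C5, all at the transition state. For the alkyne carbons, one saddle point carries -0.28 e on C9 at the transition state of the substituted carbon at substituted carbon path, next to -0.08 e on C1. At the other saddle point the same two atoms carry -0.29 e on C9 at the transition state of the substituted carbon at unsubstituted carbon path, next to -0.07 e on C1.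

The two products are isomers, and the end of each path still needs writing down. The reaction energy in electronic energy between the separate, relaxed molecules of the two sides at ωB97M-V/def2-TZVP//B3LYP-D3(BJ)/def2-SVP in the gas phase on the substituted carbon at substituted carbon path, -84.9 kcal/mol, and that on the substituted carbon at unsubstituted carbon path, -84.5 kcal/mol, are about the same. Finally, the same pair of barriers from the geometry calculation itself: the barrier in electronic energy above the separated molecules at B3LYP-D3(BJ)/def2-SVP in the gas phase on the substituted carbon at substituted carbon path, -0.3 kcal/mol, and that on the substituted carbon at unsubstituted carbon path, 0.3 kcal/mol, are about the same.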